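`[CH2:3]=[N+:2]=[N-:4].CC(=O)[C:7](C)=[CH2:6]`

I see that C3-C7 and N4-C6 have to be made, but which bonds are broken in `[CH2:3]=[N+:2]=[N-:4].CC(=O)[C:7](C)=[CH2:6]>>CC(=O)[C@@:7]1(C)[CH2:3][N:2]=[N:4][CH2:6]1`?

The step drawn here, read from left to right, is a 1,3-dipolar cycloaddition of a diazo compound to an alkene.

On the left stand two molecules. One is diazomethane, a chain of C3, N2 and N4 with a positive formal charge on N2 and a negative one on N4. The other is an unsaturated ketone: its double bond runs from the methylene end C6 to C7, and C7 carries a methyl group and an acetyl group.

To your question: no atom loses a partner outright. C3-N2 drops to a single bond, and C7-C6 drops to a single bond.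

On the right stands one molecule, a ring of five atoms running C7, C3, N2, N4, C6, with a double bond between the two nitrogens and no formal charges. C7 has four carbon neighbours: C3, C6, the methyl carbon and the carbonyl carbon.

The comparison is of electronic energies in the gas phase; the two levels differ in how the energy is computed, not in the structures: the geometries are those of B3LYP-D3(BJ)/def2-SVP; by reaction energy is meant the difference between the separate, relaxed molecules of the two sides.

At B3LYP/def2-SVP this step's reaction energy is -23.1 kcal/mol; at B3LYP-D3(BJ)/def2-SVP it is -29.4 kcal/mol; that is a shift of -6.3 kcal/mol.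

In this class, with 719 steps counted, shifts run from -9.7 kcal/mol to -6.3 kcal/mol in eight cases of ten, with a median of -7.8 kcal/mol; among those counted, this step lies at the upper end of that span.

For a further step in this class, its reaction energy at B3LYP/def2-SVP less 7.8 kcal/mol stands for the one at B3LYP-D3(BJ)/def2-SVP; 1.9 kcal/mol is the margin (how far that span reaches from its median); it is the shift's spread that the margin measures: how near either level comes to the true value is another matter.

This step by the rule: -23.1 kcal/mol less 7.8 kcal/mol comes to -30.9 kcal/mol, where B3LYP-D3(BJ)/def2-SVP gives -29.4 kcal/mol, 1.5 kcal/mol away, inside the margin.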